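`C[S:9]C.C1CCC([CH2:1][Cl:5])C1`

I start with the atoms that react. S9 in `C[S:9]C` carries two methyl groups. C1 in `C1CCC([CH2:1][Cl:5])C1` is a methylene carbon that holds Cl5 and is joined to a ring. That ring has five carbons. The whole change as drawn is `C[S:9]C.C1CCC([CH2:1][Cl:5])C1>>C[S+:9](C)[CH2:1]C1CCCC1.[Cl-:5]`. S9-C1 forms and C1-Cl5 breaks. Sulfur ends with a positive formal charge, and Cl5 leaves with a negative one.

As drawn, from left to right, this step is a bimolecular alkylation of a sulfide by an alkyl halide to a sulfonium salt.

So I have one saddle point to think about. How high is it? Does its number move when I change the kind of energy? And what happens on the same geometries at other levels? I need a fixed convention for all of this. For every number ahead, barriers are counted from the complex of the two partners; unless something else is named they are given in electronic energy, in a conductor-like polarizable continuum model of acetonitrile, at ωB97M-V/def2-TZVP//B3LYP-D3(BJ)/ma-def2-SVP (with p functions on hydrogen); the geometries were optimised in that medium too. I begin with the bare energy, and the calculation finds a barrier of 25.4 kcal/mol in electronic energy above the complex of the two partners at ωB97M-V/def2-TZVP//B3LYP-D3(BJ)/ma-def2-SVP (with p functions on hydrogen) in a conductor-like polarizable continuum model of acetonitrile.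

Now I climb the ladder of energy kinds, one rung at a time. Zero-point energy is the energy of vibration that every molecule retains in its lowest vibrational state. That term brings me to a barrier of 24.6 kcal/mol in electronic energy with zero-point energy above the complex of the two partners at ωB97M-V/def2-TZVP//B3LYP-D3(BJ)/ma-def2-SVP (with p functions on hydrogen) in a conductor-like polarizable continuum model of acetonitrile. The next rung carries a barrier of 24.1 kcal/mol in enthalpy above the complex of the two partners at ωB97M-V/def2-TZVP//B3LYP-D3(BJ)/ma-def2-SVP (with p functions on hydrogen) in a conductor-like polarizable continuum model of acetonitrile. One rung on, I write down a barrier of 26.4 kcal/mol in free energy (harmonic, 1 atm) above the complex of the two partners at ωB97M-V/def2-TZVP//B3LYP-D3(BJ)/ma-def2-SVP (with p functions on hydrogen) in a conductor-like polarizable continuum model of acetonitrile. What about the low modes? Their treatment gives a barrier of 25.4 kcal/mol in free energy (low modes after Grimme, 1 atm) above the complex of the two partners at ωB97M-V/def2-TZVP//B3LYP-D3(BJ)/ma-def2-SVP (with p functions on hydrogen) in a conductor-like polarizable continuum model of acetonitrile. And the standard state? I note a barrier of 26.4 kcal/mol in free energy (harmonic, 1 M) above the complex of the two partners at ωB97M-V/def2-TZVP//B3LYP-D3(BJ)/ma-def2-SVP (with p functions on hydrogen) in a conductor-like polarizable continuum model of acetonitrile. With the low modes treated as well, I note a barrier of 25.4 kcal/mol in free energy (low modes after Grimme, 1 M) above the complex of the two partners at ωB97M-V/def2-TZVP//B3LYP-D3(BJ)/ma-def2-SVP (with p functions on hydrogen) in a conductor-like polarizable continuum model of acetonitrile.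

I repeat the ladder at the level of the geometries, taking each rung in turn. Going from electronic energy to electronic energy with zero-point energy at B3LYP-D3(BJ)/ma-def2-SVP (with p functions on hydrogen) in a conductor-like polarizable continuum model of acetonitrile moves the barrier, counted from the complex of the two partners, by 0.8 kcal/mol, which counts as about the same. Going from electronic energy to enthalpy at B3LYP-D3(BJ)/ma-def2-SVP (with p functions on hydrogen) in a conductor-like polarizable continuum model of acetonitrile lowers the barrier, counted from the complex of the two partners, by 1.3 kcal/mol. Going from electronic energy to free energy (harmonic, 1 M) at B3LYP-D3(BJ)/ma-def2-SVP (with p functions on hydrogen) in a conductor-like polarizable continuum model of acetonitrile moves the barrier, counted from the complex of the two partners, by 1.0 kcal/mol, which counts as about the same. Going from electronic energy to free energy (low modes after Grimme, 1 M) at B3LYP-D3(BJ)/ma-def2-SVP (with p functions on hydrogen) in a conductor-like polarizable continuum model of acetonitrile moves the barrier, counted from the complex of the two partners, by 0.0 kcal/mol, which counts as about the same.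

Next I hold the geometries still and change only the level. On the geometries optimised at B3LYP-D3(BJ)/ma-def2-SVP (with p functions on hydrogen), the saddle point's and those of the minima on both sides, the barrier in electronic energy above the complex of the two partners in a conductor-like polarizable continuum model of acetonitrile comes to 17.4 kcal/mol at B3LYP-D3(BJ)/ma-def2-SVP (with p functions on hydrogen), 25.8 kcal/mol at M06-2X/def2-TZVP, 23.2 kcal/mol at PBE0-D3(BJ)/def2-TZVP, 26.2 kcal/mol at ωB97X-D/def2-TZVP and 25.4 kcal/mol at ωB97M-V/def2-TZVP.

One thing remains: where does the step lead? The path ends with a reaction energy in electronic energy between the minima at the two ends of the path at ωB97M-V/def2-TZVP//B3LYP-D3(BJ)/ma-def2-SVP (with p functions on hydrogen) in a conductor-like polarizable continuum model of acetonitrile that comes to -4.1 kcal/mol. It also has a reaction energy in electronic energy between the minima at the two ends of the path at B3LYP-D3(BJ)/ma-def2-SVP (with p functions on hydrogen) in a conductor-like polarizable continuum model of acetonitrile that comes to -8.0 kcal/mol.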